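`N1(C[C@H](N2CCC[C@@H]2C)CC1)c1c[c:5](C)[c:1]([NH:2][C:3]([CH:6]2CC[O:8]CC2)=[O:4])cc1` is molecule A. I begin at the methyl group on the outer pyrrolidine ring. I walk through that ring's nitrogen to a second pyrrolidine ring. Its nitrogen carries a benzene ring. I go around the benzene to C1. Beside it sits C5, with a methyl group of its own. C1 is bonded to N2. N2 carries H2 and C3. C3 carries O4 and C6. C6 belongs to a tetrahydropyran ring, with O8 across from it.

Now `c1(s[c:15]([cH:13]c2c1c(c(OC)cc2)OC)[C:10](=[O:9])[NH:12][c:14]1[cH:16]ccc2ccccc12)=O`, molecule B. I begin at the pair of methoxy groups on a benzene ring. That ring is fused to a ring holding sulfur and a ring carbonyl. Sulfur is bonded to C15. C15 is bonded to C13 and C10. C10 carries O9 and N12. N12 carries H12 and C14. C14 belongs to a naphthalene, between C16 and a ring-fusion carbon.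

My numbers have one origin. OrbMol v2 (a neural network potential) supplied both geometries and energies. Now I compare the drawings. Each shows a rotation about the bond from carbon to nitrogen in an N-aryl amide. Each nitrogen bears a hydrogen, an aromatic carbon and a carbonyl carbon. That much is alike. C3 leads to a saturated ring carbon, whereas C10 leads to a ring carbon bonded to sulfur. C1 has a methyl-bearing neighbour, whereas C14 has a fused ring beside it. These molecules differ in more than the groups next to the axis. A word on the numbers again. OrbMol v2 mimics ωB97M-V/def2-TZVPD. Next I fix what I count. Numbers mean gas-phase electronic energy, measured from the first minimum.

I find a saddle point 17.6 kcal/mol above the start for molecule A. A single starting conformer stands behind each barrier. The second minimum of molecule A sits 2.6 kcal/mol above the first. I also read a barrier of 15.0 kcal/mol for the way back of molecule A. The side of O4 of molecule A is held by C1 in the starting form and by H2 in the final form. I follow the torsions. The torsion angle O4-C3-N2-H2 of molecule A moves from about 170° through 64° at the top of the barrier to about 0°. In the starting form the torsion O4-C3-N2-C1 of molecule A is about 0°, at the top of the barrier -63°, in the final form about -170°. At the top of the barrier both groups on N2 of molecule A lean toward O4, one on each face of the carbonyl plane. Now I check the bonds. C3-N2 of molecule A is 1.36 Å in the starting form, 1.44 Å at the top of the barrier and 1.37 Å in the final form. In the starting form C3-C6 of molecule A is 1.53 Å, at the top of the barrier 1.52 Å, in the final form 1.53 Å. The sum of the three bond angles at N2 of molecule A is 359° in the starting form, about 335° at the top of the barrier and 360° in the final form. One contact needs a look. H2···O8 of molecule A moves from 2.0 Å through 2.8 Å at the top of the barrier to 4.8 Å. Then I look outward from the amide. The group joined through C1-N2 of molecule A turns as well. The tilt about C1-N2, counted from flat, of molecule A goes from about 15° in the starting form to about 30° at the top of the barrier and to about 60° in the final form. The group joined through C3-C6 of molecule A turns as well.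

I turn to the second drawing, which gives a barrier of 11.6 kcal/mol for molecule B. The end of molecule B lies at 0.2 kcal/mol against the start, which counts as level. The side of O9 of molecule B is held by C14 in the starting form and by H12 in the final form. I take the same walk through its angles. The dihedral angle O9-C10-N12-H12 of molecule B reads 74° at the top of the barrier, against about 170° in the starting form and about 5° in the final form. The dihedral angle O9-C10-N12-C14 of molecule B is about -5° in the starting form, -58° at the top of the barrier and about -155° in the final form. At the top of the barrier both groups on N12 of molecule B lean toward O9, one on each face of the carbonyl plane. The bonds come next. C10-N12 of molecule B moves from 1.37 Å through 1.44 Å at the top of the barrier to 1.37 Å. At the top of the barrier C10-O9 of molecule B comes to 1.20 Å; it is 1.21 Å in the starting form and 1.21 Å in the final form. The angle sum at N12 of molecule B goes from 360° in the starting form to about 340° at the top of the barrier and to 357° in the final form. Both outer joints remain. C15-C10 of molecule B turns as well on the way. The twist about C15-C10 (zero when flat) of molecule B moves from about 30° through about 5° at the top of the barrier to about 40°. A turn about N12-C14 of molecule B comes with the motion. The departure from flat about N12-C14 of molecule B is about 10° in the starting form, about 25° at the top of the barrier and about 45° in the final form.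

I mark the limit of my reading. One saddle point was found per molecule, and more may exist. I set both climbs side by side. The barrier of molecule A is 6.0 kcal/mol higher than that of molecule B.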